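`CCO[C:7]#[CH:8].C1CO[BH:6]O1`

Study notes on one step, written for later. Two bonds to make, C8-B6 and C7-H6, and one to break, B6-H6, all in this step: `CCO[C:7]#[CH:8].C1CO[BH:6]O1>>CCO/[CH:7]=[CH:8]/[B:6]1OCCO1`.

On the left stands `[CH:8]#[C:7]OCC`. C7 carries the ethoxy group through its oxygen, C8 is the terminal carbon with one hydrogen of its own, and the two carbons are joined by a triple bond. The other partner is `[BH:6]1OCCO1`, a five-membered ring of one boron, two oxygens and two carbons. The boron of that ring is B6, bonded to both ring oxygens and to H6, the one hydrogen that moves.

On the right stands `CCO/[CH:7]=[CH:8]/[B:6]1OCCO1`. Here C7 and C8 are joined by a double bond. C7 carries the ethoxy group and the former H6, and C8 carries its own hydrogen and B6, with the ring intact. As drawn, the ethoxy group and the boron ring stand on opposite sides of that double bond. So H6 has to leave B6 and attach to C7, the carbon that bears the oxygen, and B6 has to attach to C8, the terminal carbon.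

The step drawn here, read from left to right, is a hydroboration of an alkyne by a free monomeric borane, boron and hydrogen adding to one side over four centres.

Conventions for these notes: the setting, unless another is named: electronic energy, B3LYP-D3(BJ)/def2-SVP, the gas phase, with a barrier measured from the complex of the two partners. Also, by bond order is meant the Wiberg bond order in the IAO basis.

Watch C8 and B6 for one new bond, C7 and H6 for the other, and B6 and H6 for the bond that is lost. Once 3% of the stretch of the path in which the bonds change lies behind, the electronic energy at B3LYP-D3(BJ)/def2-SVP in the gas phase has come to 14.1 kcal/mol above the complex of the two partners; C8-B6 measures 2.31 Å (bond order 0.16), C7-H6 measures 2.36 Å (0.00), B6-H6 measures 1.20 Å (0.94).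

How high is the barrier? The computed answer is a 29.8 kcal/mol barrier above the complex of the two partners, in electronic energy at B3LYP-D3(BJ)/def2-SVP in the gas phase, with a 29.2 kcal/mol barrier above the complex of the two partners, in electronic energy at ωB97M-V/def2-TZVP//B3LYP-D3(BJ)/def2-SVP in the gas phase beside it.

Where does the transition state lie? 45% of the stretch of the path in which the bonds change lies before the transition state. The three forming and breaking bonds have made 34% of their change in bond order at the transition state, on average: by that measure (under 40% early, over 60% late) it is early; where it lies on the way, in per cent of the stretch, is another measure.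

What do C8-B6, C7-H6 and B6-H6 look like at that spot? Once 45% of the stretch of the path in which the bonds change lies behind, the electronic energy at B3LYP-D3(BJ)/def2-SVP in the gas phase has come to 29.8 kcal/mol above the complex of the two partners; C8-B6 measures 1.71 Å (bond order 0.62), C7-H6 measures 1.77 Å (0.15), B6-H6 measures 1.29 Å (0.69).

The path runs in one stage.

Keep H6 in view now, between B6 and C7. Once 99% of the stretch of the path in which the bonds change lies behind, the electronic energy at B3LYP-D3(BJ)/def2-SVP in the gas phase has come to 22.9 kcal/mol below the complex of the two partners; C8-B6 measures 1.53 Å (bond order 0.96), C7-H6 measures 1.11 Å (0.89), B6-H6 measures 2.08 Å (0.03).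

Note that the point at 99% of that stretch is not the path's end: its energy stands 34.7 kcal/mol above the minimum at the product end of the path. The calculation gives a reaction energy that comes to -57.6 kcal/mol between the minima at the two ends of the path, in electronic energy at B3LYP-D3(BJ)/def2-SVP in the gas phase.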